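A single group separates these two molecules: the acetoxy member `CC(=O)O[C@@H:5]1[CH:3]=[C:1](C(F)(F)F)[O:7]1` carries an acetoxy group on C5, and the cyclopropyl member `FC(F)(F)[C:1]1=[CH:3][C@@H:5](C2CC2)[O:7]1` carries a cyclopropyl group there. Everything else is shared, and each molecule holds a four-membered ring.

What happens to that ring? The acetoxy member shows it as drawn: `CC(=O)O[C@@H:5]1[CH:3]=[C:1](C(F)(F)F)[O:7]1>>CC(=O)O/[CH:5]=[CH:3]/[C:1](C(F)(F)F)=[O:7]`. O7-C5 breaks and the ring opens to a chain. O7-C1 rises to a double bond, C3-C5 rises to a double bond, and C1-C3 drops to a single bond. The cyclopropyl member is drawn with the same changes. The varied group therefore sits directly on an atom that loses a bond.

A careful reader has several things to establish here. What does the swap at C5 do to the barrier? What happens at the transition state, at the bond that breaks and at the carbon bearing the group? Where does each step end?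

Energies need a convention before they mean anything: read every energy as electronic energy at ωB97M-V/def2-TZVP on geometries from B3LYP-D3(BJ)/def2-SVP in the gas phase unless the sentence names something else, and every barrier as measured from the reactant at its lowest located minimum. The barrier question comes next, and in the calculation from the cyclopropyl member to the acetoxy member the barrier in electronic energy above the reactant at its lowest located minimum at ωB97M-V/def2-TZVP//B3LYP-D3(BJ)/def2-SVP in the gas phase goes down by 3.0 kcal/mol, from 20.4 kcal/mol to 17.4 kcal/mol.

That pair of barriers leaves the transition states unseen. Two terms need a definition here: by bond order is meant the Wiberg bond order in the IAO basis, by charge the IAO charge, at B3LYP-D3(BJ)/def2-SVP. Where does each transition state stand along its path? The calculation has it that the transition state is central in both members.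

The group stands on C5. The bond to ask about is O7-C5. How far has it come, and what charge sits on the oxygen at its other end? Computed side by side, the two members are about the same in the share of its change in bond order that O7-C5 has made and the charge on O7, all at the transition state.

What remains open at the transition state is the carbon bearing the group. What charge does C5 carry in each member? The charge on C5 at the transition state of the cyclopropyl member, 0.11 e, is more negative than that at the transition state of the acetoxy member, 0.27 e.

Now the far end of the path, where each product is an open chain with C1 double bonded to O7. How do the two steps compare there? The reaction energy in electronic energy between the reactant and the product, each at its lowest located minimum at ωB97M-V/def2-TZVP//B3LYP-D3(BJ)/def2-SVP in the gas phase for the acetoxy member, -25.1 kcal/mol, is higher than that for the cyclopropyl member, -26.4 kcal/mol.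

One check is left for the sceptic. What do the barriers look like with the method that produced the geometries? There, the barrier in electronic energy above the reactant at its lowest located minimum at B3LYP-D3(BJ)/def2-SVP in the gas phase for the cyclopropyl member, 17.5 kcal/mol, is higher than that for the acetoxy member, 14.4 kcal/mol.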